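Student: How high is the barrier when these two molecules add to each other, and how far apart are the carbons that join at the transition state?

Let us begin with what the forecaster could see and what it could not. It had the drawn structures, the list of bonds that change, the level of theory and the medium. It had no number from the calculation. To name the two molecules: partner A is `[CH:3]1=[CH:5]C2([CH:1]=[CH:2]1)CC2`, which bears C1, C2, C3 and C5, and partner B is `[CH2:7]=[CH:9][N+](=O)[O-]`, which bears C7 and C9.

The drawings alone tell us a good deal. In partner A the four labelled carbons run C5, C3, C2, C1 around a ring of five atoms. The fifth ring atom is shared with a ring of three carbons. In partner B the nitro group stands on C9, and C7 is the methylene end. C5-C7 forms and C1-C9 forms, so a new ring of six atoms closes. C3-C2 rises to a double bond. C5-C3 drops to a single bond, C2-C1 drops to a single bond, and C7-C9 drops to a single bond.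

Now the reasoning of the forecast. The forecaster reasoned that the nitro group would polarize the transition state. It reasoned that C9 would take on partial negative charge next to the nitro group, while the end of partner A that meets C7 should build up positive character. The forecaster expected the two new bonds to be unequal at the saddle point, with the one to C7 expected to be the shorter of the two. The forecaster thought that the small spiro ring would not tell C1 from C5 electronically. On the barrier, the forecaster argued that the ring of partner A should hold its four carbons ready to react, and that the climb would stay small for a partner bearing a nitro group. On position, the forecaster held that the forming distances should remain a long way from the lengths of finished bonds, and it expected an early transition state.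

Then the calculation. The endo saddle point that it finds shows lengths of 2.04 Å for C5-C7 and 2.41 Å for C1-C9 at the transition state. At the other end it gives C5-C7 at 1.57 Å at the product end of the path and C1-C9 at 1.57 Å. A word on terms comes next: by bond order is meant the Wiberg bond order in the IAO basis, by charge the IAO charge, at B3LYP-D3(BJ)/def2-SVP. In these terms the bond order of C5-C7 at the transition state, 0.48, is larger than that of C1-C9, 0.26. As for how far the change has gone, on average the two forming bonds stand at 38% of their change in bond order at the transition state. Charge also moves between the two molecules: partner B has taken up 0.21 e of charge at the transition state. The orbital energies speak to the direction of that flow, because the gap from the HOMO of partner A to the LUMO of partner B at B3LYP-D3(BJ)/def2-SVP, 3.1 eV, is smaller than the gap from the HOMO of partner B to the LUMO of partner A at B3LYP-D3(BJ)/def2-SVP, 7.5 eV. The calculation also finds that the path has a single stage.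

Only now do we need energies, and their convention comes with them: what follows is electronic energy at ωB97M-V/def2-TZVP on geometries from B3LYP-D3(BJ)/def2-SVP in the gas phase wherever nothing else is named, with each barrier counted from the separated molecules. For the climb the calculation gives a barrier of 11.1 kcal/mol in electronic energy above the separated molecules at ωB97M-V/def2-TZVP//B3LYP-D3(BJ)/def2-SVP in the gas phase. For the whole reaction it gives a reaction energy of -31.3 kcal/mol in electronic energy between the separate, relaxed molecules of the two sides at ωB97M-V/def2-TZVP//B3LYP-D3(BJ)/def2-SVP in the gas phase. You may ask how much the answer depends on the method, and here the same saddle point gives a barrier in electronic energy above the separated molecules in the gas phase of 5.3 kcal/mol at B3LYP-D3(BJ)/def2-SVP, 10.7 kcal/mol at M06-2X/def2-TZVP, 5.8 kcal/mol at PBE0-D3(BJ)/def2-TZVP, 7.6 kcal/mol at ωB97M-V/def2-SVP and 11.1 kcal/mol at ωB97M-V/def2-TZVP.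

That leaves the guesses, one by one. On the height of the climb, the blind forecast of 13.0 kcal/mol for the barrier in electronic energy above the separated molecules at ωB97M-V/def2-TZVP//B3LYP-D3(BJ)/def2-SVP in the gas phase came out 1.9 kcal/mol too high, which counts as a hit. On the bond to the methylene end, the blind forecast of 2.12 Å for C5-C7 at the transition state came out 0.08 Å too long, which counts as a hit. On the bond to the carbon that bears the nitro group, the forecast of 2.62 Å for C1-C9 came out 0.21 Å too long. On where the saddle point lies along the way, the blind forecast that the transition state would be early holds: the transition state is early.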